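The chain of three nitrogen atoms in `C/[N:1]=[N+:9](\C)[N-:5]c1ccccc1Cl` has a substituent on each atom: N1 carries a methyl group and is double-bonded to N9, N9 carries a second methyl group and the formal positive charge, and N5 carries the formal negative charge and a phenyl ring with a chlorine atom ortho to N5. The triple bond of `C[C:6]#[CH:7]` joins C6, which carries a methyl group, to C7, which carries a hydrogen atom. The step as drawn is `C/[N:1]=[N+:9](\C)[N-:5]c1ccccc1Cl.C[C:6]#[CH:7]>>C[N:1]1[N:9](C)[N:5](c2ccccc2Cl)[C:6](C)=[CH:7]1`.

As drawn, from left to right, this step is a 1,3-dipolar cycloaddition of an azimine to an alkyne.

Two bonds form, N1-C7 and N5-C6, and these close a five-membered ring of N1, N9, N5, C6 and C7 in `C[C:6]1=[CH:7][N:1](C)[N:9](C)[N:5]1c1ccccc1Cl`. N1-N9 drops to a single bond, C7-C6 is a double bond in the product, and the formal charges are gone. The methyl-bearing C6 now stands next to the aryl-bearing N5, and the methyl-bearing N1 stands next to C7, which keeps its hydrogen atom.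

The saddle point of this step was located at B3LYP-D3(BJ)/def2-SVP, and in it the reacting atoms form a ring of five atoms. The minima on both sides were optimised at that level as well, while M06-2X/6-31G(d) and ωB97X-D/6-311+G(d,p) are single points on those geometries. How high is the barrier at each of the three levels, and how far apart do the numbers lie? Unless something else is named, an energy here is an electronic energy at B3LYP-D3(BJ)/def2-SVP in the gas phase, and a barrier is counted from the separated molecules.

Each single-point level carries its own shift from the level of the geometry. Set against B3LYP-D3(BJ)/def2-SVP, M06-2X/6-31G(d)//B3LYP-D3(BJ)/def2-SVP raises the barrier, counted from the separated molecules, by 1.6 kcal/mol, both in electronic energy in the gas phase. The other single-point level has a shift of its own: set against B3LYP-D3(BJ)/def2-SVP, ωB97X-D/6-311+G(d,p)//B3LYP-D3(BJ)/def2-SVP raises the barrier, counted from the separated molecules, by 5.3 kcal/mol, both in electronic energy in the gas phase.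

What, then, are the barriers themselves? With the saddle point and the minima on both sides kept as optimised at B3LYP-D3(BJ)/def2-SVP, the barrier in electronic energy above the separated molecules in the gas phase comes to 12.2 kcal/mol at B3LYP-D3(BJ)/def2-SVP, 13.9 kcal/mol at M06-2X/6-31G(d) and 17.6 kcal/mol at ωB97X-D/6-311+G(d,p).

The remaining question concerns the whole step, from the two reactants to the five-membered ring. For this closure, the calculation arrives at a reaction energy in electronic energy between the separate, relaxed molecules of the two sides at B3LYP-D3(BJ)/def2-SVP in the gas phase that comes to -53.6 kcal/mol. Next stands a reaction energy in electronic energy between the separate, relaxed molecules of the two sides at M06-2X/6-31G(d)//B3LYP-D3(BJ)/def2-SVP in the gas phase that comes to -57.6 kcal/mol. The third entry is a reaction energy in electronic energy between the separate, relaxed molecules of the two sides at ωB97X-D/6-311+G(d,p)//B3LYP-D3(BJ)/def2-SVP in the gas phase that comes to -54.8 kcal/mol.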